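In `C[S@@H+:4][Si-:9](C1CC1)C1CC1>>C[S:4][SiH:9](C1CC1)C1CC1`, the bond Si9-H4 has to form and the bond S4-H4 has to break. As drawn, from left to right, this step is a shift of a hydrogen from sulfur to silicon in the Lewis adduct of a silylene with a single thiol molecule, the second half of the insertion into the S-H bond, computed in the gas phase.

What stands at the two reacting atoms in the reactant? The reactant is `C[S@@H+:4][Si-:9](C1CC1)C1CC1`. S4 carries a formal positive charge and three substituents: a methyl group, H4 and Si9. Si9 carries a formal negative charge and is bonded to S4 and to two cyclopropyl groups, with no hydrogen on it.

Where has H4 gone in the product, and what does each reacting atom bear there? The product is `C[S:4][SiH:9](C1CC1)C1CC1`. The new bond is Si9-H4. Si9 now bears four substituents and no formal charge. S4 now bears the methyl group and Si9, also with no formal charge.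

Counted from the reactant at its lowest located minimum: electronic energies, gas phase, geometries from B3LYP-D3(BJ)/def2-SVP throughout. From B3LYP-D3(BJ)/def2-SVP to ωB97M-V/def2-TZVP this step's barrier goes from 12.1 kcal/mol to 15.0 kcal/mol: by +2.9 kcal/mol. The median move among 141 steps of its class computed alike is +3.7 kcal/mol; eight of ten of those steps lie between +2.9 kcal/mol and +4.8 kcal/mol: this step lies at the lower edge of that span. For a next step of this class computed alike: add the class's median to the barrier at B3LYP-D3(BJ)/def2-SVP and allow for 1.1 kcal/mol: in eight of ten or more of these steps the sum lay that near the barrier at ωB97M-V/def2-TZVP. This step's own barriers, 12.1 kcal/mol at B3LYP-D3(BJ)/def2-SVP and 15.0 kcal/mol at ωB97M-V/def2-TZVP, differ by 2.9 kcal/mol; the class's median added gives a sum of 15.8 kcal/mol, 0.8 kcal/mol away: within the allowance. This step is itself among the 141 steps counted.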